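Let us start with what stands on the board. The reactant is `C=CCOc1cccc(Cl)c1`, with labels `Clc1c[c:3]([O:7][CH2:5][CH:4]=[CH2:8])[cH:2][cH:10][cH:6]1`. An allyl group hangs from the ether oxygen O7, and O7 sits on the ring carbon C3. Next to C3 in the ring is C2, which carries a hydrogen. The chlorine sits on a ring carbon on the other side of C3, one position further on, and it is bonded to none of the labelled atoms. The allyl chain runs from O7 through the methylene C5 and then C4 to the terminal methylene C8.

The product is `[CH2:5]=[CH:4][CH2:8][C@@H:2]1[CH:10]=[CH:6]C(Cl)=C[C:3]1=[O:7]`. Comparing the two drawings, C2-C8 forms and O7-C5 breaks. C3-O7 rises to a double bond, so the ether becomes a ketone. In the allyl part, C5-C4 rises to a double bond while C4-C8 drops to a single bond. C2 ends up with four single bonds. The six atoms O7, C3, C2, C8, C4 and C5 make up the ring of the transition state, and here we look at its boat form.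

What would one expect from the drawings alone? The forecaster reasoned that the ring gives up its cyclic conjugation and that this should be the main cost. It thought that the chlorine should change little, on the mistaken ground that it is not conjugated with the forming carbonyl; in the drawn product the chlorine sits on the β carbon of the enone, in conjugation with that carbonyl. The forecaster judged the dienone less stable than the reactant, so it expected a transition state near the middle of the path. The forecaster argued that the allylic carbon-oxygen bond loosens readily while the new carbon-carbon bond has to form over a long distance, so it expected the breaking to go ahead of the making. The forecaster pictured one cyclic shift of electrons, so the path should run through one transition state with no intermediate. For the height, the forecaster assumed a typical chair value and expected the boat to cost a penalty on top.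

Now we walk the path, and we fix our conventions: barriers are counted from the minimum at the reactant end of the path; unless something else is named they are given in electronic energy, in the gas phase, at B3LYP-D3(BJ)/def2-SVP; bond orders are Wiberg bond orders in the IAO basis.

We look at the two ends of the allyl chain, C5 at the oxygen and C8 facing C2. The calculation gives us a point near the reactant end: 23% into the stretch of the path in which the bonds change, the electronic energy at B3LYP-D3(BJ)/def2-SVP in the gas phase stands at 28.3 kcal/mol above the minimum at the reactant end of the path; C2-C8 is 2.57 Å long (bond order 0.08), O7-C5 is 1.81 Å long (0.65).

Where is the top? On its position: the blind forecast that the transition state would be central holds: judged by how far the bond changes have come, the transition state is central. For its height the calculation gives a barrier of 37.2 kcal/mol in electronic energy above the minimum at the reactant end of the path at B3LYP-D3(BJ)/def2-SVP in the gas phase. On the same geometries it also gives a barrier of 45.6 kcal/mol in electronic energy above the minimum at the reactant end of the path at M06-2X/def2-TZVP//B3LYP-D3(BJ)/def2-SVP in the gas phase. On the height: the blind forecast of 37.0 kcal/mol for the barrier in electronic energy above the minimum at the reactant end of the path at B3LYP-D3(BJ)/def2-SVP in the gas phase came out 0.2 kcal/mol too low, which counts as a hit.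

Next we look at the same two contacts at the product end of the stretch. There the calculation gives us a further point: 99% into the stretch of the path in which the bonds change, the electronic energy at B3LYP-D3(BJ)/def2-SVP in the gas phase stands at 22.8 kcal/mol above the minimum at the reactant end of the path; C2-C8 is 1.68 Å long (bond order 0.86), O7-C5 is 2.56 Å long (0.02).

Do the two bonds go in a sequence? On that question, the blind forecast that O7-C5 would change before C2-C8 along the path holds: along the path C2-C8 lags behind O7-C5. And on the form of the path as a whole, the forecast that the path would run in one stage holds: along the path the bonds change in one stage.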